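`N[CH:1]1O[CH2:8]1.[CH-:2]=[N+:4]=[CH2:6]`

Two carbon-carbon bonds have to be made here, C1-C2 and C8-C6, and one has to be given up: C1-C8 breaks. The whole change is written `N[CH:1]1O[CH2:8]1.[CH-:2]=[N+:4]=[CH2:6]>>N[CH:1]1O[CH2:8][CH2:6][N:4]=[CH:2]1`.

The first partner, `N[CH:1]1O[CH2:8]1`, is a three-membered ring of C1, C8 and one oxygen, with an amino group on C1. The second partner, `[CH-:2]=[N+:4]=[CH2:6]`, is a chain of three atoms, C2, N4 and C6, drawn with a negative charge on C2 and a positive charge on N4. In the product `N[CH:1]1O[CH2:8][CH2:6][N:4]=[CH:2]1` that chain stands between the two carbons of the old small ring. C2 is now attached to C1, and C6 is attached to C8. The oxygen still holds both C1 and C8, so the outcome is a six-membered ring that contains the oxygen and N4. The carbon-oxygen bonds of the small ring are the same in the drawing on both sides of the arrow; it is the carbon-carbon bond of that ring that opens.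

That leaves a few things to ask. How high is the climb when a carbon-carbon bond of the small ring is the one that opens? Where on the path does the top lie? Do the two new bonds change together, or one after the other?

Two conventions come before any number. For everything about how much bond there is, bond orders are Wiberg bond orders in the IAO basis. For the energies, what follows is electronic energy at B3LYP-D3(BJ)/def2-SVP in the gas phase wherever nothing else is named, with each barrier counted from the complex of the two partners.

Now walk the path from the reactant end. The thing to look at on the way up is the triangle of contacts: the two gaps between the partners, and the ring bond that lies between them. In the calculation, 27% into the stretch of the path in which the bonds change, the electronic energy at B3LYP-D3(BJ)/def2-SVP in the gas phase stands at 54.4 kcal/mol above the complex of the two partners; C1-C2 is 2.26 Å long (bond order 0.27), C8-C6 is 2.28 Å long (0.29), C1-C8 is 1.75 Å long (0.69).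

Where is the top from there? On this path the transition state lies at 31% of the stretch of the path in which the bonds change. The energy at that top comes out as a barrier of 55.0 kcal/mol in electronic energy above the complex of the two partners at B3LYP-D3(BJ)/def2-SVP in the gas phase. A second energy on the same geometry puts beside it a barrier of 56.7 kcal/mol in electronic energy above the complex of the two partners at ωB97M-V/def2-TZVP//B3LYP-D3(BJ)/def2-SVP in the gas phase.

Next comes the question of sequence for the two new bonds. The chain has two carbon ends, C2 and C6, and each end meets its own ring carbon. For this pair the computed bond orders say that along the path C8-C6 and C1-C2 change together.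

What remains is the product end of the path. The things to check there are whether the six-membered ring has its two new links in place, how much is left between the two former ring carbons, and where the energy stands relative to the start. The computed path shows that 98% into the stretch of the path in which the bonds change, the electronic energy at B3LYP-D3(BJ)/def2-SVP in the gas phase stands at 28.5 kcal/mol below the complex of the two partners; C1-C2 is 1.75 Å long (bond order 0.89), C8-C6 is 1.77 Å long (0.93), C1-C8 is 2.23 Å long (0.02).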